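`COC(=O)c1ccc([C@H:1]2O[CH2:5][CH:3]=[CH:6]2)cc1`

Note to self, on taking a hydrogen molecule off a dihydrofuran. C1 bears H1 and a benzene ring, and it is joined to the ring oxygen and to C6. That benzene ring carries a methyl ester group at the position opposite C1. C5 is a methylene end: it bears H5 and one other hydrogen, and it is joined to the ring oxygen and to C3. So the oxygen stands between C1 and C5. C3 and C6 bear one hydrogen each and share the one double bond of the ring. C1 has four different neighbours, so it is a stereocentre as drawn.

The step, labels on the reacting atoms, is `COC(=O)c1ccc([C@H:1]2O[CH2:5][CH:3]=[CH:6]2)cc1>>COC(=O)c1ccc(-[c:1]2o[cH:5][cH:3][cH:6]2)cc1.[H][H]`.

The ring on the left is five-membered, four carbons and one oxygen, with one double bond. The ring on the right has the same five atoms and two double bonds, which makes it a furan. H1 comes off C1, so H1-C1 breaks. H5 comes off C5, so C5-H5 breaks. The two hydrogens leave as one molecule, so H1-H5 forms. That makes two bonds to break and one to form, all of them at hydrogen. In the ring, C6-C3 drops to a single bond, C1-C6 rises to a double bond and C3-C5 rises to a double bond. C1 ends with three neighbours and no stereocentre, and it still carries the benzene ring. C5 keeps its other hydrogen, and the ring oxygen keeps both carbon neighbours. The methyl ester group comes through the step untouched.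

No structure was relaxed in a solvent: each number there rests on single points at the gas-phase geometries and is set against the gas phase; energies are electronic, at B3LYP-D3(BJ)/def2-SVP, the barrier counted from the minimum at the reactant end of the path; 0.5 kcal/mol or less counts as about the same. For H1 and H5 leaving this ring, the calculation finds a barrier of 48.2 kcal/mol in the gas phase. In acetonitrile the conductor-like model raises the barrier by 0.6 kcal/mol and SMD raises it by 0.6 kcal/mol. In toluene the conductor-like model raises the barrier by 0.4 kcal/mol and SMD raises it by 0.5 kcal/mol: both count as about the same as in the gas phase. Acetonitrile and toluene leave the barrier about where the other does, 0.2 kcal/mol apart, both in the conductor-like model. By charge is meant the IAO charge. The named atoms are the ring carbons C1, C3, C5 and C6 and the hydrogens H5 and H1: H1-C1 and C5-H5 break, H1-H5 forms, C1-C6 and C3-C5 rise to double bonds, and C6-C3 drops to a single bond. At the transition state the named atoms bear 0.18 e less charge, signs aside, than at the reactant end of the path. Take 100 steps computed alike whose named atoms bear over 0.10 e less charge, signs aside, at the transition state: acetonitrile in the conductor-like model lowers the barrier in 31 of them, leaves it about the same in 36 and raises it in 33; this step is among the 33 with the higher barrier; in SMD acetonitrile raises this step's barrier.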